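What can be read off the drawings alone? The alkene `C[C:4](C)=[CH:8]C#N` has two methyl groups on C4, while C8 bears one hydrogen and the cyano group. The partner `O=[C:9]=[NH:6]` has C9 between an oxygen and N6, and N6 carries a hydrogen. In the product `C[C:4]1(C)[C:9](=O)[NH:6][CH:8]1C#N` these four atoms make up a ring, with the carbonyl group kept on C9. Two bonds form, C4-C9 and C8-N6. C4-C8 drops to a single bond, and N6-C9 drops to a single bond as well.

What would one anticipate from this alone? The forecaster reasoned that C9 would be the electrophilic site of the second partner. It reasoned that C4 could take up positive charge with the help of its methyl groups, and that C8 could take up negative charge next to the cyano group. The forecaster expected the carbon-carbon bond to change first, and it expected the nitrogen to close onto C8 afterwards, in a second stage past the saddle point and with no intermediate. For the height of the climb, the forecaster argued that the cyano group would deaden the double bond toward an electrophile and that the small ring would cost energy. The forecaster judged that the transition state would be central.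

Each of these claims needs a number, and numbers need conventions. For the heights, energies are given in electronic energy at B3LYP-D3(BJ)/def2-SVP in the gas phase, unless something else is named, and a barrier is counted from the complex of the two partners. For the bonds, bond orders are Wiberg bond orders in the IAO basis.

Where do the four atoms stand on the way up the hill? The two new contacts are the thing to watch: at 24% of the stretch of the path in which the bonds change the electronic energy at B3LYP-D3(BJ)/def2-SVP in the gas phase is 50.2 kcal/mol above the complex of the two partners, with C4-C9 at 2.01 Å (bond order 0.26), C8-N6 at 2.30 Å (0.07).

How high is the top? The path's own summit is a 54.5 kcal/mol barrier in electronic energy above the complex of the two partners at B3LYP-D3(BJ)/def2-SVP in the gas phase. A second method on the same geometry yields a 57.6 kcal/mol barrier in electronic energy above the complex of the two partners at ωB97M-V/def2-TZVP//B3LYP-D3(BJ)/def2-SVP in the gas phase. On the height, the blind forecast of 35.0 kcal/mol for the barrier in electronic energy above the complex of the two partners at B3LYP-D3(BJ)/def2-SVP in the gas phase came out 19.5 kcal/mol too low.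

Where on the path is that summit? In the calculation the transition state lies at 39% of the stretch of the path in which the bonds change. As to position, the blind forecast that the transition state would be central does not hold: judged by how far the bond changes have come, the transition state is early.

What do the two contacts look like just beyond the top? Again the lengths and bond orders of both are to be read side by side: at 48% of the stretch of the path in which the bonds change the electronic energy at B3LYP-D3(BJ)/def2-SVP in the gas phase is 53.0 kcal/mol above the complex of the two partners, with C4-C9 at 1.76 Å (bond order 0.61), C8-N6 at 2.16 Å (0.35).

Does the path pause between one bond change and the other? The blind forecast that the path would run in two stages does not hold: along the path the bonds change in one stage.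

One question is left, that of sequence. The midpoints of the two new bonds can be located: C4-C9 reaches half of its change at 37% of the stretch of the path in which the bonds change, and C8-N6 reaches half of its change at 57% of that stretch. Regarding sequence, the blind forecast that C4-C9 would change before C8-N6 along the path has the numbers leaning its way: they put C4-C9 ahead, though not by enough on every measure for a firm call.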